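On the page the two reactions share one partner, the nitrone `C=CC[N+:4](=[CH2:1])[O-:9]`, with its methylene carbon C1 and its oxygen O9 as the reacting ends. N4 stands between those ends and keeps its allyl group throughout. The other partner is where the pair differs. In the acetyl(methyl)amino member it is `CC(=O)N(C)[CH:3]=[CH2:6]`, with an amide nitrogen bonded straight to C3. In the dimethylcarbamoyl member it is `CN(C)C(=O)[CH:3]=[CH2:6]`, with an amide carbonyl carbon bonded to C3. C6 is the bare methylene end of the alkene in both.

The reactions as drawn are `C=CC[N+:4](=[CH2:1])[O-:9].CC(=O)N(C)[CH:3]=[CH2:6]>>C=CC[N:4]1[CH2:1][CH2:6][C@@H:3](N(C)C(C)=O)[O:9]1` and `C=CC[N+:4](=[CH2:1])[O-:9].CN(C)C(=O)[CH:3]=[CH2:6]>>C=CC[N:4]1[CH2:1][CH2:6][C@@H:3](C(=O)N(C)C)[O:9]1`. Two bonds form: C1-C6 and O9-C3. In the same step C6-C3 drops to a single bond, and so does C1-N4. The product is a five-membered ring. The one change therefore sits right on an atom that gains a bond.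

The forecaster reasoned that the nitrone would act largely as the nucleophilic partner. It expected the conjugated carbonyl of the dimethylcarbamoyl group to lower the alkene's empty orbital and sharpen that interaction. The forecaster thought the nitrogen lone pair of the acetyl(methyl)amino group was already committed to its acetyl carbonyl. It judged the alkene's filled orbital to offer only the weaker channel with this nitrone. It concluded that the dimethylcarbamoyl member would have the lower barrier, and it guessed a figure for the gap.

Unless something else is named, an energy here is an electronic energy at ωB97M-V/def2-TZVP on geometries from B3LYP-D3(BJ)/def2-SVP in the gas phase and a barrier is counted from the separated molecules. Each member's transition state is the endo one; the exo paths are not compared here. The blind forecast that the dimethylcarbamoyl member would have the lower barrier holds: the barrier in electronic energy above the separated molecules at ωB97M-V/def2-TZVP//B3LYP-D3(BJ)/def2-SVP in the gas phase for the acetyl(methyl)amino member, 13.3 kcal/mol, is higher than that for the dimethylcarbamoyl member, 4.9 kcal/mol. As for the size of the gap, the blind forecast of 2.0 kcal/mol for the gap by which the dimethylcarbamoyl member would lie below the other, both barriers taken in electronic energy above the separated molecules at ωB97M-V/def2-TZVP//B3LYP-D3(BJ)/def2-SVP in the gas phase, came out 6.4 kcal/mol too small. Read from one member to the other, the barrier in electronic energy above the separated molecules at ωB97M-V/def2-TZVP//B3LYP-D3(BJ)/def2-SVP in the gas phase of the acetyl(methyl)amino member lies 8.4 kcal/mol above that of the dimethylcarbamoyl member. The geometry calculations carry barriers of their own: the barrier in electronic energy above the separated molecules at B3LYP-D3(BJ)/def2-SVP in the gas phase for the dimethylcarbamoyl member, -1.8 kcal/mol, is lower than that for the acetyl(methyl)amino member, 6.0 kcal/mol. At the end of the step, with the ring closed, the reaction energy in electronic energy between the separate, relaxed molecules of the two sides at ωB97M-V/def2-TZVP//B3LYP-D3(BJ)/def2-SVP in the gas phase for the dimethylcarbamoyl member, -37.7 kcal/mol, is lower than that for the acetyl(methyl)amino member, -34.7 kcal/mol.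

Now the transition states. By bond order is meant the Wiberg bond order in the IAO basis, by charge the IAO charge, at B3LYP-D3(BJ)/def2-SVP. The transition state is early in both members. The two members are about the same in the mean share of their change in bond order that the two forming bonds have made, the charge on C1 and the synchronicity, all at the transition state.

The group stands on C3, one end of O9-C3. The charge there comes next. The charge on C3 at the transition state of the dimethylcarbamoyl member, -0.15 e, is more negative than that at the transition state of the acetyl(methyl)amino member, -0.01 e. The other end of that bond is O9, where the charge on O9 at the transition state of the acetyl(methyl)amino member, -0.48 e, is more negative than that at the transition state of the dimethylcarbamoyl member, -0.43 e. The other new bond, C1-C6, joins the alkene at C6, and there the charge on C6 at the transition state of the acetyl(methyl)amino member, -0.33 e, is more negative than that at the transition state of the dimethylcarbamoyl member, -0.28 e.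

Does the charge on C6 go along with the barrier in this pair?

In this pair the lower barrier in electronic energy above the separated molecules at ωB97M-V/def2-TZVP//B3LYP-D3(BJ)/def2-SVP in the gas phase goes with the less negative charge on C6 at the transition state.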